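Which bonds have to be made and which broken, atom by atom, in `C[C:1]#[N+:8][S-:9].C[C:4](c1cccnc1)=[CH2:6]>>C[C:1]1=[N:8][S:9][CH2:6][C@@:4]1(C)c1cccnc1`?

The step drawn here, read from left to right, is a 1,3-dipolar cycloaddition of a nitrile sulfide to an alkene.

Two bonds form: C1-C4 and S9-C6. No bond breaks outright. Two bonds already present change their drawn order instead: C1-N8 drops to a double bond, and C4-C6 drops to a single bond.

What does the first molecule bring to these changes? It is a chain of three reacting atoms. C1 stands at one end and carries a methyl group. N8 stands in the middle, with a formal positive charge, and is joined to C1 by a triple bond. S9 stands at the other end, with a formal negative charge, and has no other neighbour. The two ends, C1 and S9, receive the new bonds, and the middle atom N8 receives none.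

What does the second molecule bring? Its reacting atoms are the two carbons of a double bond, and they differ. C6 is a methylene end, with two hydrogens and nothing else beside C4. C4 carries two groups: a methyl group and a pyridine ring, attached through the ring position beta to the ring nitrogen. That nitrogen and the other ring atoms carry no labels, and none of their bonds is among those that change.

Which end meets which? The labels settle it. The carbon end of the chain, C1, joins the substituted alkene carbon, C4. The sulfur end, S9, joins the methylene end, C6.

What stands at the close? The product holds a five-membered ring, made of three carbons, one nitrogen and one sulfur. Going round it, the atoms run C1, N8, S9, C6, C4 and back to C1. C1 keeps its methyl group and now has a double bond to N8. The formal charges of the chain are gone. C6 has S9, C4 and its two hydrogens as neighbours. C4 has four carbon neighbours, namely C1, C6, the methyl carbon and the pyridine carbon, and is drawn as a stereocentre.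

How far along its path does the saddle point of this step lie, and where does it stand among its like?

Energies are electronic, at B3LYP-D3(BJ)/def2-SVP in the gas phase, counted from the complex of the two partners; how far a bond has come means the share made of its change in Wiberg bond order between the path's two ends. The step has a barrier of 14.9 kcal/mol and a reaction energy of -28.9 kcal/mol. At the saddle point C1-C4 measures 2.28 Å (bond order 0.27) and S9-C6 measures 2.58 Å (bond order 0.34).

At the saddle point the two forming bonds have come 32% of their way on the mean; its class, 410 steps computed alike, has a median of 27%, with eight of ten from 22% to 32%: this step lies at the upper edge of that span, within a point of its end. Cut in two at their median reaction energy, -33.6 kcal/mol, these steps part so: the more downhill half has its saddle points at a median of 26%, the other half at 29%: in this class the bonds have come less far at the saddle points of the more downhill steps; this step is of the less downhill half. Its class beside two others computed alike, in the order of their median reaction energies; each gives that median and the median of how far the bonds have come at the saddle points: this step's own class, 410 steps: -33.6 kcal/mol, 27%; 90 steps of the kind a Wolff rearrangement: -23.2 kcal/mol, 40%; 49 steps of the kind a loss of carbon monoxide from a pyrrole-2,3-dione to an imidoylketene: +39.7 kcal/mol, 75%. Eight of ten or more of the steps of this step's class keep within 5 points of its median; allow for as much on a next step of the class; less far the more downhill that next step is. On the same geometries the more reliable ωB97M-V/def2-TZVP gives this step a reaction energy of -38.9 kcal/mol. At ωB97M-V/def2-TZVP the median reaction energy for this step's class would be about -44 kcal/mol in place of -33.6 kcal/mol. At ωB97M-V/def2-TZVP the median reaction energy for the Wolff rearrangement would be about -33 kcal/mol in place of -23.2 kcal/mol. At ωB97M-V/def2-TZVP the median reaction energy for the loss of carbon monoxide from a pyrrole-2,3-dione to an imidoylketene would be about +31 kcal/mol in place of +39.7 kcal/mol.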